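`O=[C:8]1[C@H:6]2[CH:9]=[CH:2][C@@:11](C(F)(F)F)([O:5]1)[C:10](CO)=[CH:7]2`

The one position that varies in this series is C10, and the groups tried there are hydroxymethyl, trifluoromethyl, methyl and methoxy. Everything else in the reactant is held constant, and the reaction is the same loss of carbon dioxide throughout; with its atoms labelled, the hydroxymethyl member is drawn as `O=[C:8]1[C@H:6]2[CH:9]=[CH:2][C@@:11](C(F)(F)F)([O:5]1)[C:10](CO)=[CH:7]2>>O=[C:8]=[O:5].OC[c:10]1[c:11](C(F)(F)F)[cH:2][cH:9][cH:6][cH:7]1`. C6 and C11 are the bridgeheads of a bicyclic lactone: C6 bears a hydrogen, and C11 bears a trifluoromethyl group in every member. Three bridges of two atoms join them: C9 and C2, linked by a double bond; C7 and C10, also linked by a double bond; and the ester link, with C8 bound to C6 and O5 bound to C11. Any two of these bridges close a six-membered ring with the bridgeheads. Two bonds break, C6-C8 and C11-O5. C8 and O5 leave as carbon dioxide, `O=C=O`, and the six carbons C6, C9, C2, C11, C10 and C7 remain as a benzene ring, here `OCc1ccccc1C(F)(F)F`.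

The group that varies stands on a carbon of one double bond. C10 is bonded directly to C11, the atom that gives up O5, and it reaches C6, the atom that gives up C8, through C7. In each product the group of C10 and the trifluoromethyl group of C11 end on neighbouring ring carbons. As drawn, the members fall into two sets by the atom that ties the group to C10. That atom is carbon in the hydroxymethyl member `O=[C:8]1[O:5][C@:11]2(C(F)(F)F)[CH:2]=[CH:9][C@H:6]1[CH:7]=[C:10]2CO`, the trifluoromethyl member `O=[C:8]1[O:5][C@:11]2(C(F)(F)F)[CH:2]=[CH:9][C@H:6]1[CH:7]=[C:10]2C(F)(F)F` and the methyl member `C[C:10]1=[CH:7][C@@H:6]2[CH:9]=[CH:2][C@@:11]1(C(F)(F)F)[O:5][C:8]2=O`, and it is oxygen in the methoxy member `CO[C:10]1=[CH:7][C@@H:6]2[CH:9]=[CH:2][C@@:11]1(C(F)(F)F)[O:5][C:8]2=O`. Within the carbon set, the hydroxymethyl and methyl groups bear hydrogen on that carbon, whereas the trifluoromethyl group bears fluorine, which puts a trifluoromethyl group on each of the neighbours C10 and C11.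

How high is the barrier for each of the four? Which other quantity changes along with it, and what does the transition state look like in each case?

What follows is electronic energy at ωB97M-V/def2-TZVP on geometries from B3LYP-D3(BJ)/def2-SVP in the gas phase wherever nothing else is named, with each barrier counted from the reactant at its lowest located minimum. For the loss of carbon dioxide, in rising order of the barrier in electronic energy above the reactant at its lowest located minimum at ωB97M-V/def2-TZVP//B3LYP-D3(BJ)/def2-SVP in the gas phase: the trifluoromethyl member, 20.9 kcal/mol, and the hydroxymethyl member, 21.5 kcal/mol, and the methyl member, 21.6 kcal/mol, about the same; the methoxy member, 23.0 kcal/mol. All four barriers lie within a range of 2.1 kcal/mol between the lowest and the highest value of the barrier in electronic energy above the reactant at its lowest located minimum at ωB97M-V/def2-TZVP//B3LYP-D3(BJ)/def2-SVP in the gas phase in the series.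

The reaction energy is the next quantity to ask about. The step from the lactone to carbon dioxide and the benzene carries a reaction energy of -44.8 kcal/mol in electronic energy between the separate, relaxed molecules of the two sides at ωB97M-V/def2-TZVP//B3LYP-D3(BJ)/def2-SVP in the gas phase for the hydroxymethyl member. Beside that stands a reaction energy of -45.7 kcal/mol in electronic energy between the separate, relaxed molecules of the two sides at ωB97M-V/def2-TZVP//B3LYP-D3(BJ)/def2-SVP in the gas phase for the trifluoromethyl member. Next comes a reaction energy of -44.6 kcal/mol in electronic energy between the separate, relaxed molecules of the two sides at ωB97M-V/def2-TZVP//B3LYP-D3(BJ)/def2-SVP in the gas phase for the methyl member. With oxygen tied to C10, the calculation finds a reaction energy of -45.2 kcal/mol in electronic energy between the separate, relaxed molecules of the two sides at ωB97M-V/def2-TZVP//B3LYP-D3(BJ)/def2-SVP in the gas phase for the methoxy member.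

The remaining questions concern the transition state itself. The bond orders are of Wiberg's kind, in the IAO basis, at B3LYP-D3(BJ)/def2-SVP. How far has each of the two breaking bonds come there?

C6-C8 stands at 29% of its change in bond order at the transition state of the hydroxymethyl member, while C11-O5 stands at 50% of its change in bond order. Read bond against bond, at the transition state of the hydroxymethyl member, C11-O5 is further along than C6-C8. For the group with fluorine on its carbon, C6-C8 stands at 32% of its change in bond order at the transition state of the trifluoromethyl member, and C11-O5 stands at 49% of its change in bond order. C6-C8 stands at 29% of its change in bond order at the transition state of the methyl member, while C11-O5 stands at 51% of its change in bond order. C11-O5 is further along than C6-C8 at the transition state of the methyl member. In the oxygen-linked case, C6-C8 stands at 29% of its change in bond order at the transition state of the methoxy member, and C11-O5 stands at 51% of its change in bond order. Bond against bond again, at the transition state of the methoxy member, C6-C8 is less advanced than C11-O5.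

What of the two bonds as a pair? The two breaking bonds have made 40% of their change in bond order on average at the transition state of the hydroxymethyl member, and the two breaking bonds have made 40% of their change in bond order on average at the transition state of the trifluoromethyl member. The two breaking bonds have made 40% of their change in bond order on average at the transition state of the methyl member, and the two breaking bonds have made 40% of their change in bond order on average at the transition state of the methoxy member.

How evenly do they change? The calculation assigns a synchronicity of 0.74 at the transition state of the hydroxymethyl member and a synchronicity of 0.79 at the transition state of the trifluoromethyl member. Beside these stand a synchronicity of 0.73 at the transition state of the methyl member and a synchronicity of 0.72 at the transition state of the methoxy member.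

Where on the path from lactone to products does each saddle point stand? The transition state of the hydroxymethyl member is early, and the transition state of the trifluoromethyl member is central. The transition state of the methyl member is early, and the transition state of the methoxy member is early.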